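Notes to self on a methane loss from `C[C:8]([CH3:7])=[CH:2][C:1](C)(C)[CH3:9]`. Bond bookkeeping to start: C9-H7 forms, C7-H7 breaks, C1-C9 breaks. With labels the reactant is `C[C:8](=[CH:2][C:1](C)(C)[CH3:9])[CH3:7]`. C1 is the quaternary carbon of the tert-butyl group, and C9 is one of its methyl groups. C2 and C8 are the two alkene carbons, and C7 is a methyl carbon on C8 that carries H7.

Reading on from the drawing: H7 leaves C7 and ends up on C9, and C9 leaves C1 as methane, `[CH4:9]`. What remains has to rearrange its double bonds. C7-C8 rises to a double bond, C8-C2 drops to a single bond, and C1-C2 rises to a double bond. That gives the diene `[CH2:7]=[C:8](C)[CH:2]=[C:1](C)C`. At the saddle point the reacting atoms form a ring of six atoms: C1, C2, C8, C7, H7, C9.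

The whole step in one line: `C[C:8](=[CH:2][C:1](C)(C)[CH3:9])[CH3:7]>>C[C:8]([CH:2]=[C:1](C)C)=[CH2:7].[CH4:9]`.

Questions to keep open. How high is the barrier for giving up a carbon-carbon bond and a carbon-hydrogen bond in the same step? What does the reaction energy come to? And how much does the answer depend on the level at which the energy is evaluated?

Convention for these notes: energies are given in electronic energy at B3LYP-D3(BJ)/def2-SVP in the gas phase, unless something else is named, and a barrier is counted from the minimum at the reactant end of the path. The stationary points were optimised at B3LYP-D3(BJ)/def2-SVP, and the other levels are single points on those structures.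

Starting with the geometry's own level, the calculation finds a barrier in electronic energy above the minimum at the reactant end of the path at B3LYP-D3(BJ)/def2-SVP in the gas phase that comes to 74.8 kcal/mol. The products' end of the path comes with a reaction energy of 14.1 kcal/mol in electronic energy between the minima at the two ends of the path at B3LYP-D3(BJ)/def2-SVP in the gas phase.

Next, the level without the dispersion term. Here the single points yield a barrier in electronic energy above the minimum at the reactant end of the path at B3LYP/def2-SVP//B3LYP-D3(BJ)/def2-SVP in the gas phase that comes to 75.8 kcal/mol. Alongside it stands a reaction energy of 11.9 kcal/mol in electronic energy between the minima at the two ends of the path at B3LYP/def2-SVP//B3LYP-D3(BJ)/def2-SVP in the gas phase.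

Then the third level, which differs in both functional and basis set. For the step it has a barrier in electronic energy above the minimum at the reactant end of the path at ωB97M-V/def2-TZVP//B3LYP-D3(BJ)/def2-SVP in the gas phase that comes to 83.6 kcal/mol. For the two ends it has a reaction energy of 15.6 kcal/mol in electronic energy between the minima at the two ends of the path at ωB97M-V/def2-TZVP//B3LYP-D3(BJ)/def2-SVP in the gas phase. As for the shift to remember, set against B3LYP-D3(BJ)/def2-SVP, ωB97M-V/def2-TZVP//B3LYP-D3(BJ)/def2-SVP raises the barrier, counted from the minimum at the reactant end of the path, by 8.7 kcal/mol, both in electronic energy in the gas phase.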